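`CO[CH2:8]/[CH:3]=[CH:6]\[CH:7]=[CH2:4]>>CO/[CH:8]=[CH:3]/[CH:6]=[CH:7]\[CH3:4]`

`CC(=O)[CH2:8]/[CH:3]=[CH:6]\[CH:7]=[CH2:4]>>CC(=O)/[CH:8]=[CH:3]/[CH:6]=[CH:7]\[CH3:4]`

Read from left to right, both reactions drawn here are of one class: each is a [1,5]-sigmatropic hydrogen shift.

The single change between the two structures is the group on C8: a methoxy group, joined through its oxygen, in the methoxy member, and an acetyl group, joined through its carbonyl carbon, in the acetyl member. Each reactant is an open five-carbon chain, C8, C3, C6, C7, C4, with a methylene end at C4 and the substituted carbon C8 at the other end, which also bears H8. In both reactions H8-C8 breaks and H8-C4 forms. C8-C3 rises to a double bond, C6-C7 rises to a double bond, C3-C6 drops to a single bond and C7-C4 drops to a single bond. The changed group thus sits directly on a reacting atom, the one that loses H8. Each product is a conjugated diene: C4 ends as a methyl group, and C8, still holding its group, is now a carbon of a double bond.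

The kind of energy and the medium stay the same throughout: electronic energy, in the gas phase; at 1.0 kcal/mol or less a gap counts as too close to call; the energies at both levels rest on the geometries optimised at B3LYP-D3(BJ)/def2-SVP; either member's barrier starts from the reactant at its lowest located minimum.

The methoxy member's barrier stands at 31.2 kcal/mol and the acetyl member's at 32.5 kcal/mol at B3LYP-D3(BJ)/def2-SVP: the methoxy member has the lower one, by 1.3 kcal/mol.

For the methoxy member the barrier at ωB97M-V/def2-TZVP is 35.6 kcal/mol, for the acetyl member it is 36.2 kcal/mol; the gap, 0.6 kcal/mol, is too close to call.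

From B3LYP-D3(BJ)/def2-SVP to ωB97M-V/def2-TZVP the methoxy member's barrier moves by +4.4 kcal/mol and the acetyl member's by +3.7 kcal/mol; with its sign, as the acetyl member's barrier less the methoxy member's, the gap reads +1.3 kcal/mol and then +0.6 kcal/mol: a move of 0.7 kcal/mol.

Across 146 counted pairs of 105 reactions in this class, a barrier's move has a median size of 2.5 kcal/mol, a gap's move one of 0.6 kcal/mol, and eight of ten gaps move by no more than 0.9 kcal/mol; of the 58 pairs whose gap is called at B3LYP-D3(BJ)/def2-SVP, the order is kept at ωB97M-V/def2-TZVP by 43, turned round by none and too close to call for 15; this pair is one of those counted.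

Where a further pair of the class comes in, carry the gap over from B3LYP-D3(BJ)/def2-SVP to ωB97M-V/def2-TZVP unchanged and allow 0.9 kcal/mol, which covers eight cases of ten; a single barrier is another matter: its median move, 2.5 kcal/mol, is at least twice the gap's, 0.6 kcal/mol; none of these numbers says how accurate either level is.

Worked on this pair: a move of 0.7 kcal/mol, within the 0.9 kcal/mol that eight of ten keep; and the order that is called at B3LYP-D3(BJ)/def2-SVP cannot be called at ωB97M-V/def2-TZVP.

How often such an estimate holds was counted on some computed cases of the class; for further cases it may hold less often.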